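Which bonds are made and broken in the step `Fc1cccc([CH2:6][OH:5])c1.C/[CH:8]=[N:4]/C>>Fc1cccc([CH:6]=[O:5])c1.C[CH2:8][NH:4]C`, and where does this step stand within its class?

The step drawn here, read from left to right, is an uncatalysed transfer of two hydrogens from an alcohol to an imine.

H6-C8 and H5-N4 are the new bonds on the product side, while H6-C6 and O5-H5 are gone. H6 passes from C6 to C8, and H5 passes from O5 to N4.

On the left stands the alcohol `[OH:5][CH2:6]c1cccc(F)c1`, a benzyl alcohol with a fluorine meta to the side chain. C6 bears O5, the aromatic ring, H6 and one further hydrogen, and O5 bears H5. Its partner is the imine `C/[CH:8]=[N:4]/C`, drawn as the E isomer. In the imine, C8 bears a methyl group and one hydrogen, and N4 bears a methyl group.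

On the right stands the aldehyde `[O:5]=[CH:6]c1cccc(F)c1`, in which C6-O5 rises to a double bond and C6 bears the ring and one hydrogen. Beside it stands the amine `C[CH2:8][NH:4]C`, in which C8-N4 drops to a single bond. With H6 on it, C8 is now the methylene carbon of an ethyl group on N4, and N4 also bears the former H5 and a methyl group.

The energies are electronic, in the gas phase; reaction energies are differences between the separate, relaxed molecules of the two sides; the geometries come from B3LYP-D3(BJ)/def2-SVP and stay the same at both levels.

For this step the calculation gives a reaction energy of -8.1 kcal/mol at B3LYP-D3(BJ)/def2-SVP and of -6.6 kcal/mol at B3LYP-D3(BJ)/def2-TZVP, a shift of +1.5 kcal/mol.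

In this class, with 168 steps counted, the same change of level shifts the reaction energy by +2.1 kcal/mol in the median, by +1.2 kcal/mol to +3.2 kcal/mol in eight of ten; among those counted, this step lies inside that span.

For a further step in this class, add 2.1 kcal/mol to its reaction energy at B3LYP-D3(BJ)/def2-SVP to estimate the one at B3LYP-D3(BJ)/def2-TZVP, give or take 1.1 kcal/mol (how far that span reaches from its median); what the margin covers is the shift's spread among the counted steps, not the error of either level.

For this step the rule yields -8.1 kcal/mol plus 2.1 kcal/mol, that is -6.0 kcal/mol; at B3LYP-D3(BJ)/def2-TZVP the calculation gives -6.6 kcal/mol; the difference, 0.6 kcal/mol, is inside the margin.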